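`CC(=O)O/[CH:7]=[CH:8]/[CH:9]=[CH:4]/C.N#C[C:2]#[CH:3]>>CC(=O)O[C@H:7]1[CH:8]=[CH:9][C@@H:4](C)[C:2](C#N)=[CH:3]1`

`CO/[CH:7]=[CH:8]/[CH:9]=[CH:4]/C.N#C[C:2]#[CH:3]>>CO[C@@H:7]1[CH:8]=[CH:9][C@H:4](C)[C:2](C#N)=[CH:3]1`

As drawn, from left to right, either reaction is a Diels-Alder reaction with an alkyne as the dienophile.

The single change between the two structures is the group on C7: an acetoxy group in the acetoxy member, a methoxy group in the methoxy member. All other atoms are shared. In each member the diene is an open chain of four carbons, C7, C8, C9 and C4, with a double bond between C7 and C8, a second between C9 and C4, and a methyl group on C4. The dienophile is the same alkyne in both: C2 and C3 are joined by a triple bond, C2 bears a cyano group and C3 a hydrogen. In both reactions two bonds form, C4-C2 and C7-C3, and these join the two ends of the diene to the two carbons of the alkyne. No bond breaks as drawn. C8-C7 and C4-C9 each drop to a single bond, C9-C8 rises to a double bond, and C2-C3 drops to a double bond. The changed group is attached through its oxygen to C7, an atom that gains a bond in the reaction. The product of each member is a ring of six carbons, in the sequence C7, C8, C9, C4, C2, C3, and each group stays on the atom that bore it.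

Gaps of 1.0 kcal/mol or less are left uncalled; the two barriers have one kind of zero: the separated molecules; each structure is the one optimised in the gas phase, and the solvent model is laid on it by a single point; every barrier below is an electronic energy at B3LYP-D3(BJ)/def2-SVP. The barriers in the gas phase are 10.7 kcal/mol for the acetoxy member and 11.8 kcal/mol for the methoxy member; the acetoxy member's is the lower by 1.1 kcal/mol. The acetoxy member comes to a barrier of 10.7 kcal/mol in a conductor-like polarizable continuum model of toluene, the methoxy member to one of 11.8 kcal/mol; between the two lies a gap of 1.1 kcal/mol, the acetoxy member being the lower. Going from the gas phase to the conductor-like model of toluene, the barrier of the acetoxy member moves by 0.0 kcal/mol, that of the methoxy member by 0.0 kcal/mol: taken as the methoxy member's barrier less the acetoxy member's, the gap is +1.1 kcal/mol before the change and after, no move to the tenth. Over 66 counted pairs, made of 88 reactions of this class, by size, the median move is 0.6 kcal/mol for a barrier and 0.2 kcal/mol for a gap, and eight gaps of ten move by 0.4 kcal/mol or less; where the gap is called in the gas phase, in 43 pairs, the order holds in the conductor-like model of toluene in 42, turns in none and is too close to call in 1; this pair is among those counted. Turning to a further pair of the class, the gap in the gas phase stands for the gap in the conductor-like model of toluene, give or take 0.4 kcal/mol in eight cases of ten; against a gap's 0.2 kcal/mol, a barrier's own median move is 0.6 kcal/mol: twice as much or more; the 0.4 kcal/mol comes from the spread of the gaps' moves and holds nothing of the error of the continuum model. For this pair the gap's move is 0.0 kcal/mol: within the 0.4 kcal/mol of eight in ten; the acetoxy member has the lower barrier in the gas phase and in the conductor-like model of toluene alike: the order holds.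

How often such an estimate holds was counted on some computed cases of the class; for further cases it may hold less often.

Outside that comparison, on the same geometries, the more reliable ωB97M-V/def2-TZVP gives gas-phase barriers of 17.9 kcal/mol for the acetoxy member and 18.5 kcal/mol for the methoxy member.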